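Let us start with what is drawn on the board: `Br[C:3]([CH:7]=[CH2:2])=[CH2:1].COc1ccccc1[CH:8]=[O:5]>>COc1ccccc1[C@@H:8]1[CH2:2][CH:7]=[C:3](Br)[CH2:1][O:5]1`. On the left we have a chain of four carbons, C1, C3, C7 and C2, with bromine on C3 and a methylene group at each end, C1 and C2. In the aldehyde, C8 carries the carbonyl oxygen O5 and an aromatic ring, and a methoxy group stands ortho to C8 on that ring.

As drawn, from left to right, this step is a hetero-Diels-Alder reaction of a diene with a heterodienophile.

We draw C2-C8 and C1-O5 as the two new bonds. C7-C3 rises to a double bond, while C2-C7, C3-C1 and C8-O5 each drop to a single bond. The product holds a six-membered ring containing O5.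

Now, what might we anticipate from these structures alone? The forecaster expected the ortho ether oxygen to push electron density toward C8 and dull its electrophilicity. The forecaster thought the bromine on C3 would do little at the ends of the diene. The forecaster reasoned that a missing acid or metal would leave the orbital gap large, and that the barrier should then match an unactivated pairing of a carbonyl with a plain diene. The forecaster also reasoned that trading two pi bonds for two sigma bonds would release energy, and that the strong carbonyl pi bond should keep that release smaller than in an all-carbon case.

We need a number now. Energies are given in electronic energy at ωB97M-V/def2-TZVP//B3LYP-D3(BJ)/def2-SVP in the gas phase and a barrier is counted from the separated molecules, unless something else is named. The path computed for this step runs through the exo saddle point, though the endo one is lower in energy.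

How high is the climb? The calculation finds a 27.3 kcal/mol barrier at ωB97M-V/def2-TZVP//B3LYP-D3(BJ)/def2-SVP in the gas phase, in electronic energy, above the separated molecules. The blind forecast of 29.0 kcal/mol for the barrier in electronic energy above the separated molecules at ωB97M-V/def2-TZVP//B3LYP-D3(BJ)/def2-SVP in the gas phase was 1.7 kcal/mol too high, which counts as a hit.

Let us keep the geometries and change the method. The barrier in electronic energy above the separated molecules in the gas phase, always with the saddle point and the minima on both sides as optimised at B3LYP-D3(BJ)/def2-SVP, comes to 22.0 kcal/mol at B3LYP-D3(BJ)/def2-SVP, 25.4 kcal/mol at B3LYP-D3(BJ)/def2-TZVP, 23.3 kcal/mol at M06-2X/6-31G(d) and 27.3 kcal/mol at ωB97M-V/def2-TZVP.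

We can also write the two shifts on the board. With B3LYP-D3(BJ)/def2-SVP as the reference, B3LYP-D3(BJ)/def2-TZVP//B3LYP-D3(BJ)/def2-SVP gives a barrier, counted from the separated molecules, that is 3.4 kcal/mol higher, in electronic energy in the gas phase. Likewise, with B3LYP-D3(BJ)/def2-SVP as the reference, M06-2X/6-31G(d)//B3LYP-D3(BJ)/def2-SVP gives a barrier, counted from the separated molecules, that is 1.3 kcal/mol higher, in electronic energy in the gas phase.

Where does the step lead? We write down a reaction energy of -23.3 kcal/mol at ωB97M-V/def2-TZVP//B3LYP-D3(BJ)/def2-SVP in the gas phase, in electronic energy, between the minima at the two ends of the path. The calculation also has a reaction energy of -20.6 kcal/mol at B3LYP-D3(BJ)/def2-SVP in the gas phase, in electronic energy, between the minima at the two ends of the path. We add a reaction energy of -26.3 kcal/mol at ωB97M-V/def2-TZVP//B3LYP-D3(BJ)/def2-SVP in the gas phase, in electronic energy, between the separate, relaxed molecules of the two sides. The blind forecast of -17.0 kcal/mol for the reaction energy in electronic energy between the separate, relaxed molecules of the two sides at ωB97M-V/def2-TZVP//B3LYP-D3(BJ)/def2-SVP in the gas phase was 9.3 kcal/mol too high.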